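`C[C:7]([C:8]#[C:9]N)=[CH2:6].[H][H]`

Dihydrogen and a conjugated enyne: the forecaster thought at once of one cyclic shift of six electrons. I follow that thought before I look at anything computed. The forecaster reasoned that dihydrogen would be a poor partner, since its bond should be strong and nonpolar. It reasoned that this bond would have to stretch while the two new bonds to carbon should still be long. A high barrier was therefore expected. Then the substituents. The forecaster argued, mistakenly, that the amino group on C9 would push electron density onto that carbon, when in an ynamine that density goes to the far carbon C8, and from its mistaken premise it reasoned that Ha should approach C9 in a proton-like way. The forecaster pictured the bond at C9 as the tighter of the two new ones, and it expected the bond at the methylene end C6 to stay longer. It thought this unevenness should ease the climb somewhat. The forecaster judged the new bonds to be about midway and the breaking bond likewise, so it expected a central transition state.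

Now I set the scene myself. The step is `C[C:7]([C:8]#[C:9]N)=[CH2:6].[H][H]>>C[C:7](=[C:8]=[CH:9]N)[CH3:6]`. Names next: partner A is `[H][H]`, which bears Ha and Hb, and partner B is `[CH2:6]=[C:7](C)[C:8]#[C:9]N`, which bears C6, C7, C8 and C9. I read off the drawing. C6-Hb forms. C9-Ha forms. Ha-Hb breaks. The triple bond C9-C8 drops to a double bond, C7-C8 rises to a double bond, C6-C7 drops to a single bond. The reacting atoms close a ring of six at the saddle point. I commit to that frame and go on.

Geometry comes before energy. At the methylene end the optimised structure has C6-Hb measuring 1.65 Å at the transition state. The forecast of 1.65 Å for C6-Hb was exactly right, which counts as a hit. I move to the amino-bearing carbon, where the calculation finds C9-Ha measuring 1.53 Å. For this second contact, the forecast of 1.45 Å for C9-Ha was 0.08 Å too short, which counts as a hit. The dihydrogen bond itself starts as Ha-Hb measuring 0.76 Å at the reactant end of the path and appears as Ha-Hb measuring 0.95 Å at the transition state.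

How far have the bonds come? I need a convention: charges are IAO charges and bond orders are Wiberg bond orders in the IAO basis, at B3LYP-D3(BJ)/def2-SVP. With that fixed, C6-Hb has made 35% of its change in bond order at the transition state, and C9-Ha has made 39% of its change in bond order. For the breaking bond, Ha-Hb has made 45% of its change in bond order. On average the three forming and breaking bonds stand at 40% of their change in bond order. Where that leaves the saddle point on the path: the blind forecast that the transition state would be central does not hold: the transition state is early.

What does the approach cost each molecule? One more convention before any energy: the level is M06-2X/def2-TZVP//B3LYP-D3(BJ)/def2-SVP in the gas phase and the energies are given in electronic energy, unless something else is named; a barrier is counted from the complex of the two partners. Splitting the saddle point into its two pieces, the electronic distortion energy of partner B at B3LYP-D3(BJ)/def2-SVP in the gas phase, 33.9 kcal/mol, is larger than that of partner A, 10.0 kcal/mol. Set against these stands an electronic interaction energy of -10.2 kcal/mol between the two distorted partners at the transition state at B3LYP-D3(BJ)/def2-SVP in the gas phase.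

Now the height of the climb. The computed path carries a 42.9 kcal/mol barrier in electronic energy above the complex of the two partners at M06-2X/def2-TZVP//B3LYP-D3(BJ)/def2-SVP in the gas phase. On that height, the blind forecast of 38.0 kcal/mol for the barrier in electronic energy above the complex of the two partners at M06-2X/def2-TZVP//B3LYP-D3(BJ)/def2-SVP in the gas phase was 4.9 kcal/mol too low.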